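At the reactant end stand two molecules with every bond still as drawn: `[H]/[N:9]=[N:5]/[N:4]1C[C:2]1(C)C` and `[H][H]`. The nitrogen compound holds a three-membered ring made of N4, a methylene carbon and C2, and C2 carries two methyl groups. Outside the ring, N4 is joined to N5, and N5 is drawn with a double bond to N9, which bears one hydrogen. The other molecule is dihydrogen, Ha bonded to Hb.

What has to happen to arrive at `C[CH:2](C)C/[N:4]=[N:5]/[NH2:9]`? C2-N4 breaks, which opens the ring. Ha-Hb breaks as well. C2-Ha forms at the carbon with the two methyl groups, and N9-Hb forms at the far end of the nitrogen chain. In the drawn product the double bond stands between N4 and N5, and N9 is joined to N5 by a single bond. The reacting atoms C2, N4, N5, N9, Hb and Ha make up a ring of six atoms at the transition state.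

Three things are open. How do the four bonds stand midway through the change? How high is the climb, and where on the path is its top? Do the two bonds at Ha change one after the other or side by side?

Two conventions come in ahead of any number. On energies, unless something else is named, an energy here is an electronic energy at B3LYP-D3(BJ)/def2-SVP in the gas phase, and a barrier is counted from the complex of the two partners. On bonds, by bond order is meant the Wiberg bond order in the IAO basis.

The place to look now is the middle of the path, at the ring bond on one side and the dihydrogen molecule on the other. The calculation finds that 50% into the stretch of the path in which the bonds change, the electronic energy at B3LYP-D3(BJ)/def2-SVP in the gas phase stands at 41.8 kcal/mol above the complex of the two partners; C2-Ha is 2.05 Å long (bond order 0.06), N9-Hb is 1.74 Å long (0.13), Ha-Hb is 0.79 Å long (0.84), C2-N4 is 1.96 Å long (0.57).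

Where is the top of the climb? On this path the transition state lies at 72% of the stretch of the path in which the bonds change. The height there comes out as a 50.2 kcal/mol barrier in electronic energy above the complex of the two partners at B3LYP-D3(BJ)/def2-SVP in the gas phase. On the same geometries the second method returns a 55.3 kcal/mol barrier in electronic energy above the complex of the two partners at ωB97M-V/def2-TZVP//B3LYP-D3(BJ)/def2-SVP in the gas phase.

How do ring opening and carbon-hydrogen bond making compare at that top? In the computed bond orders, at the transition state, C2-N4 is further along than C2-Ha.

Beyond the top, the things to watch are the two hydrogen atoms and the distances to their new neighbours. Close to the product end, 96% into the stretch of the path in which the bonds change, the electronic energy at B3LYP-D3(BJ)/def2-SVP in the gas phase stands at 17.1 kcal/mol above the complex of the two partners; C2-Ha is 1.34 Å long (bond order 0.81), N9-Hb is 1.08 Å long (0.85), Ha-Hb is 1.47 Å long (0.06), C2-N4 is 2.05 Å long (0.08).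

There remains the question about Ha, which leaves one atom and is taken up by another. The computed path settles it: along the path Ha-Hb and C2-Ha change together.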